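`C=C/[CH:2]=[N+:6](\C)[CH2-:4].CO[CH:3]=[CH2:8]`

Two new bonds have to be made here: C2-C8 and C4-C3. In the left-hand molecule, `C=C/[CH:2]=[N+:6](/[CH2-:4])C`, C2 carries the vinyl group and is double-bonded to N6. N6 carries the methyl group and the positive charge, and C4 is the methylene end with the negative charge. In the right-hand molecule, `[CH2:8]=[CH:3]OC`, C3 carries the methoxy group and is double-bonded to C8, the other methylene end. C2-N6 drops to a single bond, and C8-C3 drops to a single bond. In the product, `C=C[C@@H:2]1[CH2:8][C@@H:3](OC)[CH2:4][N:6]1C`, the atoms C2, N6, C4, C3 and C8 make up a ring of five atoms, with the vinyl group on C2, the methoxy group on C3 and the methyl group on N6. Both formal charges are gone.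

As drawn, from left to right, this step is a 1,3-dipolar cycloaddition of an azomethine ylide to an alkene.

The saddle point was optimised at B3LYP-D3(BJ)/def2-SVP in the gas phase, along with the minima on both sides. At that saddle point the reacting atoms form a ring of five atoms, and the shape is exo. Three other levels are single points on those geometries. What barrier does each level assign to this saddle point? What does each say about the whole step? And how far does each barrier stand from the one at the level of the geometry?

For these notes: barriers are counted from the separated molecules; unless something else is named they are given in electronic energy, in the gas phase, at B3LYP-D3(BJ)/def2-SVP.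

The optimised saddle point itself comes with a barrier in electronic energy above the separated molecules at B3LYP-D3(BJ)/def2-SVP in the gas phase that comes to 2.4 kcal/mol. One single point on those geometries yields a barrier in electronic energy above the separated molecules at PBE0-D3(BJ)/def2-TZVP//B3LYP-D3(BJ)/def2-SVP in the gas phase that comes to 3.3 kcal/mol. Another single point has a barrier in electronic energy above the separated molecules at ωB97M-V/def2-TZVP//B3LYP-D3(BJ)/def2-SVP in the gas phase that comes to 4.2 kcal/mol. The third single point returns a barrier in electronic energy above the separated molecules at ωB97X-D/def2-TZVP//B3LYP-D3(BJ)/def2-SVP in the gas phase that comes to 6.1 kcal/mol.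

Now the two ends of the step, with the separate molecules on one side and the closed ring on the other. The optimised minima carry a -56.6 kcal/mol reaction energy in electronic energy between the separate, relaxed molecules of the two sides at B3LYP-D3(BJ)/def2-SVP in the gas phase. Taken in the same sequence, the single points on those minima yield a -61.7 kcal/mol reaction energy in electronic energy between the separate, relaxed molecules of the two sides at PBE0-D3(BJ)/def2-TZVP//B3LYP-D3(BJ)/def2-SVP in the gas phase. The next one has a -66.1 kcal/mol reaction energy in electronic energy between the separate, relaxed molecules of the two sides at ωB97M-V/def2-TZVP//B3LYP-D3(BJ)/def2-SVP in the gas phase. The third returns a -62.9 kcal/mol reaction energy in electronic energy between the separate, relaxed molecules of the two sides at ωB97X-D/def2-TZVP//B3LYP-D3(BJ)/def2-SVP in the gas phase.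

That leaves the distance of each barrier from the starting figure, level by level, in the same sequence as before. For the first of the three, going from B3LYP-D3(BJ)/def2-SVP to PBE0-D3(BJ)/def2-TZVP//B3LYP-D3(BJ)/def2-SVP, in electronic energy in the gas phase, moves the barrier, counted from the separated molecules, by 0.9 kcal/mol, which counts as about the same. For the second, going from B3LYP-D3(BJ)/def2-SVP to ωB97M-V/def2-TZVP//B3LYP-D3(BJ)/def2-SVP, in electronic energy in the gas phase, raises the barrier, counted from the separated molecules, by 1.8 kcal/mol. For the third, going from B3LYP-D3(BJ)/def2-SVP to ωB97X-D/def2-TZVP//B3LYP-D3(BJ)/def2-SVP, in electronic energy in the gas phase, raises the barrier, counted from the separated molecules, by 3.7 kcal/mol.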